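The groups on the reacting atoms can be read off the drawing: `CC(=O)[N-:6][N+:9](C)=[CH2:1].CC(=O)O[CH:7]=[CH2:5]>>CC(=O)O[C@@H:7]1[N:6](C(C)=O)[N:9](C)[CH2:1][CH2:5]1`. The step drawn here, read from left to right, is a 1,3-dipolar cycloaddition of an azomethine imine to an alkene.

What sits at the three reacting atoms of the azomethine imine `[CH2:1]=[N+:9](C)[N-:6]C(C)=O`? C1 is a methylene end, bearing two hydrogens and joined by a double bond to N9. N9 carries the formal positive charge and a methyl group. N6 is joined to N9 by a single bond and carries the formal negative charge and an acetyl group, whose carbonyl carbon stands directly on this nitrogen.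

What sits at the two reacting atoms of the alkene `[CH2:5]=[CH:7]OC(C)=O`? C5 is a methylene end with two hydrogens. C7 bears one hydrogen and an acetoxy group, attached through the oxygen of the ester. The double bond therefore has one unsubstituted carbon and one substituted carbon.

Which atoms are joined? The two methylene ends meet: C1-C5 forms, a new carbon-carbon bond. The acetoxy-bearing carbon meets the nitrogen that carries the acetyl group: N6-C7 forms, a new carbon-nitrogen bond. C1-N9 drops to a single bond, and C5-C7 drops to a single bond. The nitrogen-nitrogen bond is single on both sides of the arrow.

What is new in the product `CC(=O)O[C@H:7]1[CH2:5][CH2:1][N:9](C)[N:6]1C(C)=O`? It has a saturated five-membered ring with its two nitrogens adjacent, and it carries no formal charges. C7 now bears the acetoxy group, one hydrogen, N6 and C5, and is drawn with one defined configuration. N6 bears the acetyl group and N9 the methyl group.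

The geometries come from B3LYP-D3(BJ)/def2-SVP; the barriers, electronic energies in the gas phase, count from the separated molecules. This step's numbers are for its endo transition state. At B3LYP-D3(BJ)/def2-SVP this step's barrier is 6.0 kcal/mol, at B3LYP-D3(BJ)/def2-TZVP 12.2 kcal/mol: a move by +6.2 kcal/mol. In its class, 95 steps computed alike, the same change comes to +4.2 kcal/mol in the median and to between +3.5 kcal/mol and +5.0 kcal/mol in eight of ten: this step lies over the upper end of that span. The barrier at B3LYP-D3(BJ)/def2-SVP with the class's median added came within 0.8 kcal/mol of the barrier at B3LYP-D3(BJ)/def2-TZVP in eight of ten or more of these steps: allow for as much on a next step of the class. For this step the sum is 10.2 kcal/mol and the barrier at B3LYP-D3(BJ)/def2-TZVP 12.2 kcal/mol: 2.0 kcal/mol apart, outside the allowance; without the median added the miss is 6.2 kcal/mol; this step is itself among the 95 steps counted.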